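`CO[B:4](OC)[CH2:8][CH:6]=[CH2:3].c1coc([CH:5]=[O:2])n1`

Here C3-C5 forms, B4-O2 forms and C8-B4 breaks, and you read that off the drawing: `CO[B:4](OC)[CH2:8][CH:6]=[CH2:3].c1coc([CH:5]=[O:2])n1>>CO[B:4](OC)[O:2][C@H:5](c1ncco1)[CH2:3][CH:6]=[CH2:8]`. As drawn, from left to right, this step is an allylboration of an aldehyde. What stands on the left? One partner is a boron compound: B4 carries two methoxy groups and a three-carbon allyl chain, bound through the methylene carbon C8. From C8 the chain runs to C6, a carbon with one hydrogen, and C6 is double-bonded to the terminal methylene carbon C3. The other partner is an aldehyde. Its carbonyl carbon C5 bears one hydrogen and the oxygen O2, and it is attached to an oxazole ring, a five-membered ring with one oxygen and one nitrogen, at the ring carbon between those two atoms. And on the right? You have one molecule, and you can build it from the labels. C3-C5 is a new bond, joining the terminal carbon of the chain to the carbonyl carbon. B4-O2 is a new bond too, and C8-B4 is lost, which leaves boron with three oxygens: O2 and the two methoxy oxygens. What has happened inside the chain? C6-C8 rises to a double bond and C3-C6 drops to a single bond, and C8 is now the terminal methylene carbon. O2-C5 drops to a single bond. What sits at C5 now? You count four different partners: hydrogen, O2, C3 and the oxazole ring, and the product is drawn with one defined configuration at this stereocentre. By reaction energy is meant the difference between the separate, relaxed molecules of the two sides; both levels are run on one set of geometries, from B3LYP-D3(BJ)/def2-SVP; the energies are electronic, in the gas phase. From B3LYP-D3(BJ)/def2-SVP to B3LYP-D3(BJ)/def2-TZVP this step's reaction energy goes from -45.3 kcal/mol to -40.1 kcal/mol; that is a shift of +5.2 kcal/mol. In this class, with 98 steps counted, the median shift is +6.1 kcal/mol and eight of ten fall between +5.1 kcal/mol and +6.9 kcal/mol; this step, one of those counted, lies inside that span. For a further step of this class, add 6.1 kcal/mol to its reaction energy at B3LYP-D3(BJ)/def2-SVP to estimate the one at B3LYP-D3(BJ)/def2-TZVP; 1.0 kcal/mol is the margin (how far that span reaches from its median); what the margin covers is the shift's spread among the counted steps, not the error of either level. Worked on this step, -45.3 kcal/mol plus 6.1 kcal/mol makes -39.2 kcal/mol, where B3LYP-D3(BJ)/def2-TZVP gives -40.1 kcal/mol, a gap of 0.9 kcal/mol, inside the margin.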